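In `CC(C)[C:4]#[N+:9][O-:7].COC[C:2]#[CH:6]>>COC[c:2]1[c:4](C(C)C)[n:9][o:7][cH:6]1`, an isopropyl group sits on C4 and a methoxymethyl group on C2, while C6 carries one hydrogen and no other substituent. The isopropyl group is attached to C4 through its central carbon, which bears two methyl groups; the methoxymethyl group is attached to C2 through its methylene carbon, which bears the ether oxygen. One reactant contains the atoms C4, N9 and O7: C4 is triple-bonded to N9, which has a positive formal charge, and N9 is singly bonded to O7, which has a negative formal charge. The other reactant is methyl propargyl ether, with its triple bond between C2 and the terminal carbon C6. The two reactants are joined at two sites: C4-C2 forms between the two substituted carbons, and O7-C6 forms between the oxygen and the terminal carbon. Neither C4-N9 nor C2-C6 stays a triple bond, and the formal charges on N9 and O7 are gone. The product has one new ring of five atoms: three carbons, one nitrogen and one oxygen. For this reaction's class there is a card (a summary in numbers, counted over reactions of one class), made from 47 reactions that we computed ourselves; as drawn, each is a 1,3-dipolar cycloaddition of a nitrile oxide to an alkyne; these reactions all pair a nitrile oxide with a terminal alkyne; for each the path counted is the one that bonds the substituted carbon of the alkyne to the carbon end of the dipole. The setting: electronic energy, ωB97M-V/def2-TZVP//B3LYP-D3(BJ)/def2-SVP, the gas phase; a barrier is measured from the separated molecules. The barriers on the card centre on a median of 14.2 kcal/mol and, for eight of ten, stay between 10.7 kcal/mol and 16.7 kcal/mol. As an estimate for a member left out, the median of the others has a mean absolute error of 1.9 kcal/mol; for 66% of the members it lies within two kcal/mol. Without this reaction in the count the card's median, its estimate, is 14.4 kcal/mol. 13.0 kcal/mol is the barrier from this reaction's own calculation. This reaction's barrier falls inside the span of eight of ten of the card's barriers. By 1.4 kcal/mol the estimate is too high: a miss smaller than the card's mean error, 1.9 kcal/mol. At the saddle point, eight of ten of the card's reactions show C4-C2 at 2.20 Å to 2.29 Å; estimate 2.25 Å, calculation 2.25 Å; eight of ten of the card's reactions show O7-C6 at 2.26 Å to 2.39 Å; estimate 2.33 Å, calculation 2.26 Å.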